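`O=[C:4]([C:1]1=[N:3]N1)[CH2:8][OH:6]`

Bonds to make and break: N3-H6 to make, O6-H6 and C8-C4 to break, all in `O=[C:4]([C:1]1=[N:3]N1)[CH2:8][OH:6]>>[O:6]=[CH2:8].O=[C:4]=[C:1]1N[NH:3]1`. In this step a hydrogen-nitrogen bond forms, a carbon-carbon bond breaks, a hydrogen-oxygen bond breaks, a carbon-carbon single bond becomes a double bond, a carbon-oxygen single bond becomes a double bond and a carbon-nitrogen double bond becomes a single bond; the steps of its class, steps that start from one molecule, taken from a public data set and computed anew, all share this pattern of bonds between the same elements. Membership goes by the changing bonds and by which of them share an atom, not by what else the molecule bears; the largest member has 10 non-hydrogen atoms.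

The reactant, `O=[C:4]([CH2:8][OH:6])[C:1]1=[N:3]N1`, is a ketone with C4 as its carbonyl carbon. C4 carries two groups. One is the hydroxymethyl group, with C8 as its carbon and O6 as its oxygen, and O6 bears H6. The other is C1, a ring carbon with no hydrogen on it. That ring has three atoms as drawn: C1, N3 and a second nitrogen. C1 is double-bonded to N3 and single-bonded to the second nitrogen, and the two nitrogens share a single bond. N3 bears no hydrogen; the second nitrogen bears one. At the saddle point the reacting atoms H6, O6, C8, C4, C1 and N3 form a ring of six atoms.

Two molecules come out of the step. C8-O6 rises to a double bond in formaldehyde, `[CH2:8]=[O:6]`. The other product is the ketene `O=[C:4]=[C:1]1N[NH:3]1`: C1-C4 rises to a double bond, C1-N3 drops to a single bond, and N3 now bears the former H6. Its three-membered ring holds single bonds alone, with a hydrogen on each nitrogen.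

Electronic energies in the gas phase, barriers from the minimum at the reactant end of the path; both levels on geometries from B3LYP-D3(BJ)/def2-SVP. The barrier of this step: 32.9 kcal/mol at B3LYP-D3(BJ)/def2-SVP; 41.4 kcal/mol at ωB97M-V/def2-TZVP; the move, +8.5 kcal/mol. Of its class 31 steps are computed alike: for them that move has a median of +5.1 kcal/mol, and eight of ten lie between +3.4 kcal/mol and +7.3 kcal/mol: this step lies over the upper end of that span. What to allow for on a next step of this class computed alike: 2.2 kcal/mol around the barrier at B3LYP-D3(BJ)/def2-SVP with the class's median added, as in eight of ten or more of these steps. Left as it stands, this step's 32.9 kcal/mol at B3LYP-D3(BJ)/def2-SVP lies 8.5 kcal/mol from its barrier at ωB97M-V/def2-TZVP; once the median is added the distance is 3.4 kcal/mol (the sum: 38.0 kcal/mol): outside the allowance. This step is itself among the 31 steps counted.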